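The drawing comes first: `CS(=O)(=O)[N:2]=[N+:6]=[N-:1].C[Si](C)(C)[C:8]#[CH:4]>>C[Si](C)(C)[c:8]1[n:1][n:6][n:2](S(C)(=O)=O)[cH:4]1`. The forecaster thought at once of the sulfonyl group on N2. The forecaster reasoned that this group would pull electron density out of the azide and lower its empty orbital. That should take the barrier down, since the alkyne would donate into the azide. The forecaster thought of the trimethylsilyl group on C8 as a mild donor with a large presence, and it expected that group to add some cost back. The forecaster concluded with one figure for the barrier from those two effects. The same group should hold back N1-C8, so N1-C8 was expected to be the longer of the two forming bonds. N2-C4 should be the shorter one at the small terminal carbon bearing hydrogen. The forecaster pictured both new bonds still long at the transition state, with the two molecules only slightly bent. The forecaster concluded that the transition state would be central and not late.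

As drawn, from left to right, this step is a 1,3-dipolar cycloaddition of an azide to an alkyne. Partner A is `CS(=O)(=O)[N:2]=[N+:6]=[N-:1]`, which bears N1, N2 and N6, and partner B is `[CH:4]#[C:8][Si](C)(C)C`, which bears C4 and C8. Reading the drawing, two bonds form, N2-C4 and N1-C8. C8 keeps the trimethylsilyl group and C4 keeps its hydrogen. N2 keeps the sulfonyl group, and N6 stands between N1 and N2 in the product. The drawn product holds a five-membered ring.

The first thing to ask of the calculation is what the transition state looks like. The path has a single stage, and the transition state has a single imaginary frequency of 396i cm-1. Take the bond to the terminal carbon: the optimised structure has N2-C4 measuring 2.14 Å at the transition state. The forecast of 2.18 Å for N2-C4 was 0.04 Å too long, which counts as a hit. On the silyl side, the transition state carries N1-C8 measuring 2.23 Å. The forecast of 2.30 Å for N1-C8 was 0.07 Å too long, which counts as a hit. At the product end the ring has N2-C4 measuring 1.36 Å at the product end of the path and N1-C8 measuring 1.38 Å.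

Bond orders are Wiberg bond orders in the IAO basis, at B3LYP-D3(BJ)/def2-SVP. How far have the bonds come at the transition state? The new bonds stand as N2-C4 with a bond order of 0.29 at the transition state and N1-C8 with a bond order of 0.31. The azide chain and the alkyne triple bond answer with N6-N1 with a bond order of 2.17 and C4-C8 with a bond order of 2.54. On average the two forming bonds stand at 24% of their change in bond order. In the motion across the top, N2-C4 makes up 46% of the stretching of the two forming bonds in the imaginary mode, and N1-C8 makes up 54% of the stretching of the two forming bonds in the imaginary mode. The structure also has a synchronicity of 1.00 at the transition state, and at the transition state, N2-C4 and N1-C8 are about equally far along. The blind forecast that the transition state would be central does not hold: the saddle point is early.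

Orbitals and energies are the last questions. Unless something else is named, an energy here is an electronic energy at ωB97M-V/def2-TZVP on geometries from B3LYP-D3(BJ)/def2-SVP in the gas phase and a barrier is counted from the separated molecules. Partner A has the HOMO of partner A at -8.2 eV at B3LYP-D3(BJ)/def2-SVP and the LUMO of partner A at -2.1 eV at B3LYP-D3(BJ)/def2-SVP. Partner B has the HOMO of partner B at -7.5 eV at B3LYP-D3(BJ)/def2-SVP and the LUMO of partner B at 0.5 eV at B3LYP-D3(BJ)/def2-SVP. Pairing them across, the gap from the HOMO of partner A to the LUMO of partner B at B3LYP-D3(BJ)/def2-SVP, 8.7 eV, is larger than the gap from the HOMO of partner B to the LUMO of partner A at B3LYP-D3(BJ)/def2-SVP, 5.4 eV. Bending partner A into its transition-state shape takes an electronic distortion energy of partner A of 22.7 kcal/mol at B3LYP-D3(BJ)/def2-SVP in the gas phase. Partner B takes an electronic distortion energy of partner B of 5.3 kcal/mol at B3LYP-D3(BJ)/def2-SVP in the gas phase. Against those costs stands an electronic interaction energy of -17.0 kcal/mol between the two distorted partners at the transition state at B3LYP-D3(BJ)/def2-SVP in the gas phase. For the step as a whole the calculation has a reaction energy that comes to -60.1 kcal/mol in electronic energy between the separate, relaxed molecules of the two sides at ωB97M-V/def2-TZVP//B3LYP-D3(BJ)/def2-SVP in the gas phase. A first look at the climb gives an 11.1 kcal/mol barrier in electronic energy above the separated molecules at B3LYP-D3(BJ)/def2-SVP in the gas phase. The final climb comes out as a 17.4 kcal/mol barrier in electronic energy above the separated molecules at ωB97M-V/def2-TZVP//B3LYP-D3(BJ)/def2-SVP in the gas phase. The blind forecast of 19.0 kcal/mol for the barrier in electronic energy above the separated molecules at ωB97M-V/def2-TZVP//B3LYP-D3(BJ)/def2-SVP in the gas phase was 1.6 kcal/mol too high, which counts as a hit.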